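`CC(C)(C)O[C@H:7]1[C:9](C)=[C:3](C)[C:5]1=O`

Note to self, worked from the drawing outward. The reactant has a four-membered carbon ring. C7 carries one hydrogen and the tert-butoxy group, C9 and C3 each carry a methyl group and share the ring double bond, and C5 is the carbonyl carbon, bonded to C3 and C7. The step as drawn: `CC(C)(C)O[C@H:7]1[C:9](C)=[C:3](C)[C:5]1=O>>CC(C)(C)O/[CH:7]=[C:9](/C)[C:3](C)=[C:5]=O`. As drawn, from left to right, this step is an electrocyclic ring opening of a cyclobutenone to a vinylketene.

Reading the two sides against each other: C5-C7 breaks, and it is the one bond drawn as broken. No atom gains a new partner. C5-C3 rises to a double bond, C9-C7 rises to a double bond, and C3-C9 drops to a single bond. In the product, the ring is gone and the chain runs C7, C9, C3, C5, then the oxygen, with C5 doubly bonded to both of its neighbours. The tert-butoxy group stays on C7, and each methyl group stays on its carbon.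

The saddle point and the minima on both sides were optimised at B3LYP-D3(BJ)/def2-SVP in gas phase. Every other level here is a single point on those structures. Two things are open. How high is the barrier at each level? And on which side of zero does the reaction energy land at each?

What follows is electronic energy at B3LYP-D3(BJ)/def2-SVP in the gas phase wherever nothing else is named, with each barrier counted from the reactant at its lowest located minimum. At the level of the optimisation, the step has a barrier of 35.8 kcal/mol at B3LYP-D3(BJ)/def2-SVP in the gas phase, in electronic energy, above the reactant at its lowest located minimum. Between its two ends the calculation has a -0.3 kcal/mol reaction energy at B3LYP-D3(BJ)/def2-SVP in the gas phase, in electronic energy, between the reactant and the product, each at its lowest located minimum.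

Single points next, one level at a time. The first of them gives a barrier of 38.5 kcal/mol at M06-2X/def2-TZVP//B3LYP-D3(BJ)/def2-SVP in the gas phase, in electronic energy, above the reactant at its lowest located minimum. For the two ends of the step it gives a 0.5 kcal/mol reaction energy at M06-2X/def2-TZVP//B3LYP-D3(BJ)/def2-SVP in the gas phase, in electronic energy, between the reactant and the product, each at its lowest located minimum. From B3LYP-D3(BJ)/def2-SVP to M06-2X/def2-TZVP//B3LYP-D3(BJ)/def2-SVP the barrier, counted from the reactant at its lowest located minimum, rises by 2.7 kcal/mol; both barriers are in electronic energy in the gas phase.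

The remaining two levels differ from each other in basis set alone. One of the pair gives a barrier of 38.9 kcal/mol at PBE0-D3(BJ)/def2-SVP//B3LYP-D3(BJ)/def2-SVP in the gas phase, in electronic energy, above the reactant at its lowest located minimum. Its ends are separated by a 4.7 kcal/mol reaction energy at PBE0-D3(BJ)/def2-SVP//B3LYP-D3(BJ)/def2-SVP in the gas phase, in electronic energy, between the reactant and the product, each at its lowest located minimum. From B3LYP-D3(BJ)/def2-SVP to PBE0-D3(BJ)/def2-SVP//B3LYP-D3(BJ)/def2-SVP the barrier, counted from the reactant at its lowest located minimum, rises by 3.1 kcal/mol; both barriers are in electronic energy in the gas phase.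

Now the other basis set of the pair. Here the step has a barrier of 37.8 kcal/mol at PBE0-D3(BJ)/def2-TZVP//B3LYP-D3(BJ)/def2-SVP in the gas phase, in electronic energy, above the reactant at its lowest located minimum. Its ends are separated by a 4.3 kcal/mol reaction energy at PBE0-D3(BJ)/def2-TZVP//B3LYP-D3(BJ)/def2-SVP in the gas phase, in electronic energy, between the reactant and the product, each at its lowest located minimum. From B3LYP-D3(BJ)/def2-SVP to PBE0-D3(BJ)/def2-TZVP//B3LYP-D3(BJ)/def2-SVP the barrier, counted from the reactant at its lowest located minimum, rises by 2.0 kcal/mol; both barriers are in electronic energy in the gas phase.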